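In `COc1ccc([C:5]#[CH:8])cc1.C1CO[BH:6]O1>>COc1ccc(/[CH:5]=[CH:8]/[B:6]2OCCO2)cc1`, C5 is bonded directly to a benzene ring whose para position holds a methoxy group, and C8 is the terminal carbon of the alkyne, with one hydrogen of its own. On the other partner, B6 carries H6 and two oxygen atoms. These oxygens are linked by two methylene carbons, and with boron they make up a five-membered ring. Neither molecule carries a formal charge. As drawn, from left to right, this step is a hydroboration of an alkyne by a free monomeric borane, boron and hydrogen adding to one side over four centres. Two bonds form and one breaks. The bond C8-B6 forms between the terminal carbon and boron. The bond C5-H6 forms between the ring-bearing alkyne carbon and the hydrogen that boron brings with it, and B6-H6 breaks in the same step. The link C8-C5, drawn as a triple bond in the alkyne, is drawn as a double bond in the product. In that product, C8 bears the boron ring and its own hydrogen, while C5 bears the benzene ring and the former H6. The drawing sets the two rings on opposite sides of the new double bond, and B6 is now bonded to C8 and its two ring oxygens. Electronic energies in the gas phase, barriers from the separated molecules; both levels on geometries from B3LYP-D3(BJ)/def2-SVP. The barrier of this step: 37.4 kcal/mol at B3LYP/def2-SVP; 32.0 kcal/mol at B3LYP-D3(BJ)/def2-SVP; the move, -5.4 kcal/mol. Computed alike, 126 steps of its class show a median move of -6.3 kcal/mol; between -8.4 kcal/mol and -5.3 kcal/mol fall eight of ten moves: this step lies inside that span. Take the barrier at B3LYP/def2-SVP of a next step computed alike and add the median of its class; the barrier at B3LYP-D3(BJ)/def2-SVP should lie within 2.1 kcal/mol of that: the sum lay that near in eight of ten or more of the steps counted. If nothing is added, this step's barrier at B3LYP/def2-SVP is 5.4 kcal/mol off the one at B3LYP-D3(BJ)/def2-SVP; the sum with the median is 31.1 kcal/mol, 0.9 kcal/mol the distance left: within the allowance. The 126 steps counted include this step.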